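`COC(=O)[C:10]1=[C:7](Br)[N:5](C)[C:6](=[O:4])[C:8]1=[O:1]>>COC(=O)[C:10](/[C:7](Br)=[N:5]/C)=[C:8]=[O:1].[C-:6]#[O+:4]`

`COC(=O)[C:10]1=[C:7](C(F)(F)F)[N:5](C)[C:6](=[O:4])[C:8]1=O>>COC(=O)[C:10](/[C:7](C(F)(F)F)=[N:5]/C)=[C:8]=O.[C-:6]#[O+:4]`

Each of the two reactions drawn here, read from left to right, is a loss of carbon monoxide from a pyrrole-2,3-dione to an imidoylketene.

Both members start from the same ring skeleton and change the same bonds. Each reactant is a five-membered ring of four carbons and one nitrogen. Around the ring, N5 is bonded to C6 and C7, C6 to C8, C8 to C10, and C10 to C7 through a double bond. C6 carries O4 as an amide carbonyl, and C8 is the neighbouring ketone carbon. A methyl group sits on N5, and a methyl ester group sits on C10. In each reaction two bonds break, N5-C6 and C6-C8, and C6 leaves the ring with O4. In the same step, N5-C7 rises to a double bond, C10-C7 drops to a single bond, C8-C10 rises to a double bond, and C6-O4 rises to a triple bond. The one group that is changed stands on C7: a bromine atom in the bromo member, a trifluoromethyl group in the trifluoromethyl member. C7 is an end of neither breaking bond; it is bonded directly to N5, an atom that loses a bond, and both of its ring bonds change order. The products are carbon monoxide, made of C6 and O4, and an open chain in which C7, still bearing the varied group, is double-bonded to N5, while C10 carries the ester group and the ketene carbon C8.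

The barriers are given at B3LYP-D3(BJ)/def2-SVP, in the gas phase, all of them; the zero of both barriers is the reactant at its lowest located minimum; one set of geometries, from B3LYP-D3(BJ)/def2-SVP, serves both kinds of energy, and the harmonic frequencies come from there too; which barrier is the lower is said only for gaps over 1.0 kcal/mol; for the free energies every molecule counts as an ideal gas at 1 atm and 298.15 K.

In electronic energy, the bromo member has a barrier of 41.0 kcal/mol and the trifluoromethyl member one of 43.3 kcal/mol; the gap is 2.3 kcal/mol, and the lower barrier is the bromo member's.

In free energy the barrier is 36.5 kcal/mol for the bromo member and 39.3 kcal/mol for the trifluoromethyl member; the bromo member's is the lower by 2.8 kcal/mol.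

The barriers move by -4.5 kcal/mol for the bromo member and by -4.0 kcal/mol for the trifluoromethyl member between electronic energy and free energy; the trifluoromethyl member's barrier less the bromo member's makes a gap of +2.3 kcal/mol before the change and of +2.8 kcal/mol after, a move of 0.5 kcal/mol.

Over 218 counted pairs, made of 155 reactions of this class, 4.6 kcal/mol is the median size of a barrier's move and 0.3 kcal/mol that of a gap's; eight of ten gaps move by 0.7 kcal/mol or less; counted over the 152 pairs whose gap is called in electronic energy: the same order in free energy in 146, the other order in none, too close to call in 6; this pair is one of those counted.

If a further pair of this class is in question, what the gap is in electronic energy serves as the estimate in free energy, and eight of ten stay within 0.7 kcal/mol of that; a barrier by itself moves by 4.6 kcal/mol in the median, at least twice as far as a gap (0.3 kcal/mol); what is counted is what the change of the kind of energy does to a pair's gap, not the error of the harmonic treatment.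

This pair's own move of the gap, 0.5 kcal/mol, lies within the 0.7 kcal/mol that covers eight cases of ten; the pair's order holds: the bromo member has the lower barrier in electronic energy and in free energy.

How often such an estimate holds was counted on some computed cases of the class; for further cases it may hold less often.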